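`CS(=O)(=O)c1cnc2c(c1)CC[C@H](c1cc[c:3]([I:2])cc1)O2.[Cu:4]<-1(<-[NH](CC[NH:6]1C)C)[N:5]1CCCC1=[O:1]`

The organic partner is an aryl iodide, and the carbon to watch is C3 of its benzene ring, which carries iodine I2. Another carbon of that benzene ring is bonded to the stereogenic carbon of an oxygen-containing ring, and this ring is fused to a pyridine bearing a methylsulfonyl group. The whole step reads `CS(=O)(=O)c1cnc2c(c1)CC[C@H](c1cc[c:3]([I:2])cc1)O2.[Cu:4]<-1(<-[NH](CC[NH:6]1C)C)[N:5]1CCCC1=[O:1]>>[Cu:4]<-1([c:3]2ccc(cc2)[C@H]2CCc3cc(S(C)(=O)=O)cnc3O2)(<-[NH](C)CC[NH:6]1C)([N:5]1CCCC1=[O:1])[I:2]`. The drawing shows an oxidative addition of an aryl halide to a neutral copper complex. By the drawing, Cu4-C3 and Cu4-I2 form, and C3-I2 breaks. The source of energies and coordinates is a neural network potential, OrbMol v2.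

Now the metal. The ligands on Cu4 at the start include dimethylethylenediamine and a deprotonated pyrrolidinone. N5 is the ring nitrogen of the lactam, bonded to Cu4, and the ring carbon next to N5 carries the carbonyl oxygen O1. Each diamine nitrogen bears a methyl group, and hydrogen H6 sits on one of these nitrogens.

The drawing leaves several matters open. Are the two drawn molecules separate partners at the outset, and where is the aryl iodide relative to the metal? The two drawn molecules make up one complex at the start, and the aryl halide is not yet bound to Cu4 at the start, and its approach is part of the climb. Which spin state does the copper complex have? The complex was taken as a singlet throughout.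

The next questions concern the shape at the three points. How far does iodine travel from its carbon? C3-I2 passes from 2.09 Å through 2.46 Å at the saddle to 3.18 Å. How firmly does Cu4 hold the two atoms it takes on? Cu4-C3 is 2.01 Å at the saddle point and 1.91 Å at the end, and Cu4-I2 runs from 2.51 Å at the saddle to 2.53 Å at the end. What happens to the angle between those two atoms at the metal? At the saddle point the angle C3-Cu4-I2 is 65°, at the end 90°. Does the lactam stay on Cu4 throughout the later part of the step? Cu4-N5 runs from 1.99 Å in the transition structure to 1.91 Å at the end. Its angle to the incoming carbon also needs reading: at the saddle point the angle N5-Cu4-C3 is 91°, at the end 82°. Do H6 on the diamine and O1 on the lactam come together? At the saddle point the distance H6···O1 is 1.8 Å; it is 3.0 Å at the start and 1.9 Å at the end.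

Last come the energies. OrbMol v2 aims to copy ωB97M-V/def2-TZVPD, and a small network trained at that level on similar steps corrected the electronic energies. Zero-point energy is left out of the electronic energies. Gas-phase electronic energy is meant, counted from the starting minimum. The path passes over a saddle point 14.3 kcal/mol above the start. The start is one located arrangement of the partners, in one conformer, which need not be the lowest. The end lies 7.8 kcal/mol above the start, which leaves a return barrier of 6.5 kcal/mol. Only this one step of the cycle was calculated. Copper holds one nitrogen of the chelating ligand only loosely at the end of this step.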